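`[RhH:5]<-1(<-[C-]#[O+])(<-[P](C(C)(C)C)(C(C)(C)C)C(C)(C)C)(<-[C-:3]#[O+])<-[CH:2](c2nnc(o2)-c2cc(OC[C@@H]3C[C@H]4C[C@H]4N3)cnc2)=[CH2:1]1`

Next to the metal, Rh5, sit a hydrogen, H5, and the side-on alkene C2-C1, whose inner carbon C2 carries the long heterocyclic arm. The step reads: `[RhH:5]<-1(<-[C-]#[O+])(<-[P](C(C)(C)C)(C(C)(C)C)C(C)(C)C)(<-[C-:3]#[O+])<-[CH:2](c2nnc(o2)-c2cc(OC[C@@H]3C[C@H]4C[C@H]4N3)cnc2)=[CH2:1]1>>[Rh:5](<-[C-:3]#[O+])(<-[P](C(C)(C)C)(C(C)(C)C)C(C)(C)C)(<-[C-]#[O+])[C@@H:2]([CH3:1])c1nnc(-c2cncc(c2)OC[C@H]2N[C@H]3[C@@H](C2)C3)o1`. At the start Rh5 carries tri-tert-butylphosphine and two carbon monoxide ligands. C3 is the carbon of one of these carbonyl groups, and it stays on Rh5 from start to end. The source of both geometries and energies is the neural network potential OrbMol v2. Beyond C2 lies a five-membered ring with two nitrogens and one oxygen, joined to a six-membered ring with one nitrogen. An ether oxygen and a methylene group lead from there to a five-membered nitrogen ring fused to a three-membered ring, and this far end keeps all its bonds. The drawing shows an insertion of an alkene into a rhodium-hydrogen bond that gives the branched alkyl. As drawn, C1-H5 forms, and Rh5-H5 and Rh5-C1 break. This is one step of the cycle, from a complex treated as already formed. The alkene starts turned across the bond from Rh5 to H5 and must line up on the way. One arrangement of the ligands was computed.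

The drawing leaves several questions open. How far has H5 travelled from Rh5 to C1 at the saddle? Does the metal keep its hold on both alkene carbons there? How does the C2-C1 bond respond, and what happens to the carbonyl carbon C3? What does the passage cost, and does the step end below its start?

In the first minimum Rh5-H5 is 1.54 Å, at the saddle point 1.61 Å. C1-H5 is 1.54 Å at the transition state and 1.09 Å in the second minimum. At the transition state H5 is shared between Rh5 and C1. Rh5-C1 measures 2.29 Å in the transition state, and Rh5-C2 is 2.27 Å at the saddle point. At the saddle point the angle C2-Rh5-H5 comes to 77°. C2-C1 goes from 1.40 Å through 1.42 Å at the saddle to 1.54 Å. In the first minimum Rh5-C3 is 1.95 Å, at the transition state 1.97 Å, in the second minimum 1.87 Å. In the second minimum C1 has become a methyl group, and C2 is a stereocentre bound to Rh5, C1, a hydrogen and the five-membered ring. The end drawing leaves four groups on Rh5.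

OrbMol v2 imitates ωB97M-V/def2-TZVPD, and a small network taught at this level on like steps corrected its electronic energies. The energies that follow rest on that correction. Energies are gas-phase electronic energy, counted from the first minimum. The step costs a barrier of 10.5 kcal/mol. The path was traced from a single initial conformer. The end lies 5.2 kcal/mol below the start. The second minimum faces 15.7 kcal/mol for the reverse step. Zero-point energy is not part of the electronic energies, and a hydrogen moves in this step.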